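What bonds change when this nitrile sulfide meets this imine, and what margin do I keep on a further step of its kind?

Let us begin at the reacting atoms, as drawn in `FC(F)[C:3]#[N+:4][S-:1].C[C:8](C)=[N:5]CC#N>>C[C:8]1(C)[C:3](C(F)F)=[N:4][S:1][N:5]1CC#N`. In the nitrile sulfide `FC(F)[C:3]#[N+:4][S-:1]`, a difluoromethyl group sits on C3. That carbon is triply bonded to N4, which bears a formal positive charge, and N4 is bonded to S1, which bears a formal negative charge. In the imine `C[C:8](C)=[N:5]CC#N`, two methyl groups sit on C8 and a cyanomethyl group sits on N5, and these two atoms share a double bond.

The step drawn here, read from left to right, is a 1,3-dipolar cycloaddition of a nitrile sulfide to an imine. This way round is one of two ways in which these two partners could add; calculation alone does not settle which way such partners take in an experiment.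

The product side is one molecule, `C[C:8]1(C)[C:3](C(F)F)=[N:4][S:1][N:5]1CC#N`, a five-membered ring of two carbons, two nitrogens and one sulfur. Two new bonds join the partners: C3-C8 forms between the two carbons, and S1-N5 forms between the sulfur and the imine nitrogen. No bond is lost outright. C3-N4, triple on the left, stands as a double bond on the right, and C8-N5 drops to a single bond. C8 now has four single bonds: to two methyl carbons, to C3 and to N5. The formal charges on N4 and S1 are gone in the product.

The geometries come from B3LYP-D3(BJ)/def2-SVP and stay the same at both levels; all energies are electronic energies in the gas phase; a reaction energy is the difference between the separate, relaxed molecules of the two sides. The reaction energy of this step is -34.0 kcal/mol at B3LYP-D3(BJ)/def2-SVP, -29.7 kcal/mol at B3LYP-D3(BJ)/def2-TZVP, a shift of +4.3 kcal/mol. Within the class, over 69 counted steps, the shift has a median of +5.1 kcal/mol, eight of ten from +3.6 kcal/mol to +6.6 kcal/mol; this step is not among those counted; it lies inside that span. As to a further step of the class, the estimate of the reaction energy at B3LYP-D3(BJ)/def2-TZVP is the value at B3LYP-D3(BJ)/def2-SVP plus 5.1 kcal/mol, with a margin of 1.5 kcal/mol, that span's farthest reach from its median; that margin is on the change of level alone. On this step: -34.0 kcal/mol plus 5.1 kcal/mol gives -28.9 kcal/mol; at B3LYP-D3(BJ)/def2-TZVP the calculation gives -29.7 kcal/mol, a gap of 0.8 kcal/mol, inside the margin. This step's reaction energy is better taken from ωB97M-V/def2-TZVP, which on the same geometries gives -42.6 kcal/mol.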